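The present case rewards a close reading of the drawing before any energy is considered. The ring of `CO[C@H:3]1[C:9](=O)[CH:6]=[C:4]1c1ccccc1Cl` has four members. Two substituents mark it: a methoxy group on C3, which also keeps one hydrogen, and an aryl group on C4, whose ortho position bears a chlorine. Between these two carbons the ring runs the other way round through C9, the carbonyl carbon, and C6, which bears one hydrogen and is double bonded to C4. The methoxy carbon C3 is thus joined directly to the carbonyl carbon, and that link is the one to keep in view. As drawn, the ring goes over into `CO/[CH:3]=[C:4](\c1ccccc1Cl)[CH:6]=[C:9]=O`. The step drawn here, read from left to right, is an electrocyclic ring opening of a cyclobutenone to a vinylketene.

The two drawings hold the same atoms, and the methoxy group, the aryl group and the oxygen on C9 stay where they stood. Read from the drawings, C9-C3 breaks; C4-C3 rises to a double bond; C6-C4 drops to a single bond; and C9-C6 rises to a double bond. No bond forms between atoms that were unbonded. The chain C3, C4, C6, C9 is then open, with C9 as the central carbon of the ketene.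

The forecaster reasoned that the cleavage of C9-C3 would be the only event, with the pi electrons shifting in concert, and it concluded that no intermediate was possible. From this one would expect a single stage through one transition state. The height of the barrier was thought to depend on the groups around the ring. The forecaster reasoned that the lone pair of the methoxy group should feed into the antibonding orbital of C9-C3 and lower the barrier. The aryl group on C4 should stabilise the transition state a little further, and the ortho chlorine should limit this through a twist. The carbonyl carbon C9 was expected to accept density from the breaking bond and ease the opening. The forecaster reasoned that the gain from opening the ring would be offset by a ketene of limited stability, so it expected a central transition state.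

The path itself can now be followed from the reactant end. What follows is electronic energy at B3LYP-D3(BJ)/def2-SVP in the gas phase wherever nothing else is named, with each barrier counted from the minimum at the reactant end of the path. Bond orders are Wiberg bond orders in the IAO basis.

On the ascent, attention belongs on the ring bond C9-C3: 27% into the stretch of the path in which the bonds change, the electronic energy at B3LYP-D3(BJ)/def2-SVP in the gas phase stands at 11.4 kcal/mol above the minimum at the reactant end of the path; C9-C3 is 1.74 Å long (bond order 0.77). Where does the transition state lie, and how long is the ring bond there? The transition state comes at 59% of the stretch of the path in which the bonds change. At that saddle point, 59% into the stretch of the path in which the bonds change, the electronic energy at B3LYP-D3(BJ)/def2-SVP in the gas phase stands at 20.5 kcal/mol above the minimum at the reactant end of the path; C9-C3 is 2.08 Å long (bond order 0.41).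

How high is this saddle point? The calculation assigns it a barrier in electronic energy above the minimum at the reactant end of the path at B3LYP-D3(BJ)/def2-SVP in the gas phase that comes to 20.5 kcal/mol. Beside it stands a barrier in electronic energy above the minimum at the reactant end of the path at ωB97M-V/def2-TZVP//B3LYP-D3(BJ)/def2-SVP in the gas phase that comes to 23.9 kcal/mol. On the height of the saddle point, the blind forecast of 26.0 kcal/mol for the barrier in electronic energy above the minimum at the reactant end of the path at B3LYP-D3(BJ)/def2-SVP in the gas phase came out 5.5 kcal/mol too high.

Where along the stretch does the breaking bond reach its midpoint? For C9-C3, C9-C3 is half changed at 55% of the stretch of the path in which the bonds change. The blind forecast that the transition state would be central holds: judged by how far the bond changes have come, the transition state is central. As for the course of the path as a whole, the forecast that the path would run in one stage holds: along the path the bonds change in one stage.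

Beyond the saddle point, the next look goes to the same ring bond: 75% into the stretch of the path in which the bonds change, the electronic energy at B3LYP-D3(BJ)/def2-SVP in the gas phase stands at 16.7 kcal/mol above the minimum at the reactant end of the path; C9-C3 is 2.25 Å long (bond order 0.20). The point at 75% of that stretch is not the path's end: its energy stands 18.9 kcal/mol above the minimum at the product end of the path. The whole step comes with a reaction energy in electronic energy between the minima at the two ends of the path at B3LYP-D3(BJ)/def2-SVP in the gas phase that comes to -2.2 kcal/mol.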